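`CO[C:3]1=[C:7](OC)[C@@H:5](OC(C)=O)[C:8]1=O`

Only one group is exchanged between these two ring openings: the substituent on C5 is an acetoxy group in `CO[C:3]1=[C:7](OC)[C@@H:5](OC(C)=O)[C:8]1=O` and a cyclopropyl group in `CO[C:3]1=[C:7](OC)[C@H:5](C2CC2)[C:8]1=O`. The rest of the four-membered ring is the same in both, with a methoxy group on C3, another on C7, and the carbonyl carbon C8 closing the ring next to C5.

The acetoxy member reacts as `CO[C:3]1=[C:7](OC)[C@@H:5](OC(C)=O)[C:8]1=O>>CO[C:3](/[C:7](OC)=[CH:5]/OC(C)=O)=[C:8]=O`, and the cyclopropyl member reacts as `CO[C:3]1=[C:7](OC)[C@H:5](C2CC2)[C:8]1=O>>CO[C:3](/[C:7](OC)=[CH:5]/C1CC1)=[C:8]=O`. Reading the drawing, C8-C5 breaks and the ring opens. C8 ends as the central carbon of a ketene, attached to C3, while C7-C5 rises to a double bond and C3-C7 drops to a single bond. The varied group therefore stands directly on an atom that loses a bond, and it stays on that atom in the open chain.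

This placement raises three questions. Does exchanging the group on C5 alter the height of the barrier, and in which direction? How far has the breaking bond come at each saddle point? Where does each step end?

Throughout, energies are given in electronic energy at ωB97M-V/def2-TZVP//B3LYP-D3(BJ)/def2-SVP in the gas phase and a barrier is counted from the minimum at the reactant end of the path, unless something else is named. For the barrier, the calculation shows that from the cyclopropyl member to the acetoxy member the barrier in electronic energy above the minimum at the reactant end of the path at ωB97M-V/def2-TZVP//B3LYP-D3(BJ)/def2-SVP in the gas phase goes down by 1.3 kcal/mol, from 29.8 kcal/mol to 28.5 kcal/mol.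

Now the two transition states. C8-C5 ends on the atom that carries the varied group, and it is the bond to examine. Here the bond orders are of Wiberg's kind, in the IAO basis, at B3LYP-D3(BJ)/def2-SVP. Set side by side, the share of its change in bond order that C8-C5 has made at the transition state of the cyclopropyl member, 65%, is smaller than that at the transition state of the acetoxy member, 71%. As for the position of the saddle point along the path, the transition state is late in both members.

The open chains come next, as the end point of each path. For these two products, the reaction energy in electronic energy between the minima at the two ends of the path at ωB97M-V/def2-TZVP//B3LYP-D3(BJ)/def2-SVP in the gas phase for the cyclopropyl member, 18.6 kcal/mol, is lower than that for the acetoxy member, 20.1 kcal/mol.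

How far does the difference between the two barriers hang on the method? The cyclopropyl ring opening comes to a 25.3 kcal/mol barrier in electronic energy above the minimum at the reactant end of the path at B3LYP-D3(BJ)/def2-SVP in the gas phase for the cyclopropyl member. The acetoxy ring opening comes to a 24.3 kcal/mol barrier in electronic energy above the minimum at the reactant end of the path at B3LYP-D3(BJ)/def2-SVP in the gas phase for the acetoxy member.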